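I start with what is drawn. The molecule is `Fc1cccc([C:4]([CH2:1][CH2:2][CH:6]=[CH2:8])=[CH2:7])c1`. C4 carries the fluorophenyl ring, with the fluorine meta to the point of attachment. C4 is double-bonded to the methylene end C7. It is single-bonded to C1. C1 is joined to C2, C2 to C6, and C6 is double-bonded to the terminal methylene C8. That makes a chain of six carbons with a double bond at each end.

Now the bonds. C8-C7 forms. C2-C1 breaks. C1-C4 rises to a double bond, and C6-C2 rises to a double bond. C4-C7 drops to a single bond, and C8-C6 drops to a single bond. The product is `Fc1cccc([C:4](=[CH2:1])[CH2:7][CH2:8][CH:6]=[CH2:2])c1`. I strip the labels and find the same compound as at the start. The reacting atoms form a ring of six atoms at the transition state, and its shape is a boat.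

What would one expect from this alone? The forecaster reasoned that the boat shape should cost extra compared with the alternative arrangement of the two allyl parts. It thought that the aryl group on C4 would take up the partial radical character developing there, and that this should bring the barrier down somewhat. The meta fluorine was expected to change this only weakly. The forecaster argued that the aryl group would push the transition state toward the compact side, so it expected C8-C7 to change before C2-C1. Since reactant and product have the same energy, the forecaster expected a central transition state. It also expected a single stage through one transition state, with no intermediate on the way.

Now I walk the path. I fix my conventions before any number: the level is B3LYP-D3(BJ)/def2-SVP in the gas phase and the energies are given in electronic energy, unless something else is named; a barrier is counted from the minimum at the reactant end of the path. Also, the bond orders are of Wiberg's kind, in the IAO basis.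

I look at the reactant end of the stretch and ask where the two sigma bonds stand. In the calculation, at 4% of the stretch of the path in which the bonds change the electronic energy at B3LYP-D3(BJ)/def2-SVP in the gas phase is 16.7 kcal/mol above the minimum at the reactant end of the path, with C8-C7 at 2.58 Å (bond order 0.05), C2-C1 at 1.66 Å (0.91).

Next I want the top. Where does it lie? By the computed path, the transition state comes at 50% of the stretch of the path in which the bonds change. The blind forecast that the transition state would be central holds: judged by how far the bond changes have come, the transition state is central.

How high is it? The climb comes out as a barrier in electronic energy above the minimum at the reactant end of the path at B3LYP-D3(BJ)/def2-SVP in the gas phase that comes to 37.2 kcal/mol. The second level, on the same geometry, has a barrier in electronic energy above the minimum at the reactant end of the path at ωB97M-V/def2-TZVP//B3LYP-D3(BJ)/def2-SVP in the gas phase that comes to 43.2 kcal/mol. On the height: the blind forecast of 39.0 kcal/mol for the barrier in electronic energy above the minimum at the reactant end of the path at B3LYP-D3(BJ)/def2-SVP in the gas phase was 1.8 kcal/mol too high, which counts as a hit.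

Now I go over to the product side and look at the same two bonds again. There, at 96% of the stretch of the path in which the bonds change the electronic energy at B3LYP-D3(BJ)/def2-SVP in the gas phase is 17.0 kcal/mol above the minimum at the reactant end of the path, with C8-C7 at 1.65 Å (bond order 0.91), C2-C1 at 2.60 Å (0.05).

How many stages were there on the way? The blind forecast that the path would run in one stage holds: the path has a single stage.

One question is left, the sequence of the two sigma bonds. I check where each one crosses its midpoint. For the new bond, C8-C7 is half changed at 54% of the stretch of the path in which the bonds change. For the old one, C2-C1 is half changed at 46% of that stretch. As for the sequence, the blind forecast that C8-C7 would change before C2-C1 along the path has the numbers leaning against it: they put C2-C1 ahead, though not by enough on every measure for a firm call.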